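Which bonds change on the way across `O=[C:5]1[O:6][CH2:8][CH:3]=[CH:2][C@H:4]1C1CCC1>>O=[C:5]=[O:6].C1CC(/[CH:4]=[CH:2]/[CH:3]=[CH2:8])C1`, and what is each molecule on the two sides?

C4-C5 and C8-O6 are the two bonds that have to break.

The step drawn here, read from left to right, is a retro-hetero-Diels-Alder loss of carbon dioxide from a 3,6-dihydro-2-pyranone to a diene.

On the left stands one molecule, a six-membered ring with one oxygen atom in it. C5 is its carbonyl carbon, bonded to the ring oxygen O6, and the one carbon-carbon double bond of the ring is C2-C3. C8 is a methylene carbon. C4 is a stereocentre, carrying one hydrogen and the cyclobutyl group.

On the right stand two molecules. One is carbon dioxide, made up of C5, O6 and the carbonyl oxygen, and in it O6-C5 rises to a double bond. The other is an open-chain diene whose backbone runs C4, C2, C3, C8. In this chain C4-C2 rises to a double bond, C3-C8 rises to a double bond, and C2-C3 drops to a single bond. Every bond that gains order joins atoms already bonded on the left, and no pair of atoms apart on the left is bonded on the right. The C4-C2 double bond is drawn trans, with the cyclobutyl group on one side and C3 on the other, and C4 is a stereocentre no longer.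

In this class one molecule becomes two; both reaction energies are taken between the separate, relaxed molecules of the two sides, the reactant side's energy being taken off the product side's; the level is B3LYP-D3(BJ)/def2-SVP in the gas phase, for geometries and harmonic frequencies too. This step's reaction energy: -0.5 kcal/mol in electronic energy, -4.2 kcal/mol with zero-point energy; the correction is -3.7 kcal/mol. Zero-point energy is what vibrations hold even at absolute zero; two molecules made from one have fewer vibrations together than the one had. Taking every class together, over 8,144 computed steps in which one molecule becomes two, none larger than 24 non-hydrogen atoms, the middle one of the corrections is -3.8 kcal/mol; four in five stay between -5.0 kcal/mol and -2.4 kcal/mol; without a class to go by, the estimate is the electronic reaction energy less 3.8 kcal/mol, give or take 1.4 kcal/mol. In this class by itself 492 steps are counted: a median correction of -3.6 kcal/mol, with four in five from -3.9 kcal/mol to -3.3 kcal/mol; the step told here stands inside that range. The reaction energy with zero-point energy of a further step of this class is estimated by its electronic reaction energy less 3.6 kcal/mol, the margin being 0.3 kcal/mol, that range's farthest reach from its median; a margin here is on the correction alone, not on the reaction energy's own accuracy. For this step the coarser estimate is -4.3 kcal/mol, the computed value -4.2 kcal/mol: 0.1 kcal/mol away, inside the coarser rule's margin of 1.4 kcal/mol. By the class's rule the estimate is -0.5 kcal/mol less 3.6 kcal/mol, or -4.1 kcal/mol: a gap of 0.1 kcal/mol to the computed -4.2 kcal/mol, inside that rule's margin of 0.3 kcal/mol; of the two rules neither lands nearer.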